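A: Look at the groups around the reacting atoms in `C/[N:6]=[C:7](C)/[CH:3]=[C:1](/C)[O:8][C:5](C)=O>>C[N:6](/[C:7](C)=[CH:3]\[C:1](C)=[O:8])[C:5](C)=O`. On the left, N6 carries a methyl group and a double bond to C7, and C7 carries a methyl group of its own. C3 bears one hydrogen, and C1 carries a methyl group and O8. O8 is bonded to C5, which carries a methyl group and a carbonyl oxygen.

B: And on the right?

A: N6-C5 forms and O8-C5 breaks. C7-C3 rises to a double bond, as does C1-O8, while N6-C7 and C3-C1 each drop to a single bond. The step drawn here, read from left to right, is a 1,5-shift of an acyl group from oxygen to nitrogen.

B: What would one expect for the climb?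

A: The forecaster reasoned that a neutral imine nitrogen was a weak nucleophile. It thought the acetyl carbonyl was poorly activated as well. It reasoned that no charge and no moving proton would lend any help. The forecaster expected the barrier of an unassisted shift. It expected the methyl groups on N6, C7 and C1 to push that barrier up slightly.

B: And the energy of the whole step?

A: The forecaster reasoned that an enol ester and an imine were traded for a ketone and an amide. It thought the amide carbonyl would enjoy stronger donation from nitrogen than the ester carbonyl got from oxygen. It judged a carbon-oxygen double bond to be stabler than a carbon-nitrogen double bond. It expected the push-pull conjugation of the product to add stability. It concluded that the step should run clearly downhill.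

B: So to the calculation.

A: What follows is electronic energy at ωB97M-V/def2-TZVP on geometries from B3LYP-D3(BJ)/def2-SVP in the gas phase wherever nothing else is named, with each barrier counted from the reactant at its lowest located minimum. The saddle point comes out with a barrier of 8.0 kcal/mol in electronic energy above the reactant at its lowest located minimum at ωB97M-V/def2-TZVP//B3LYP-D3(BJ)/def2-SVP in the gas phase. As for the climb, the blind forecast of 26.0 kcal/mol for the barrier in electronic energy above the reactant at its lowest located minimum at ωB97M-V/def2-TZVP//B3LYP-D3(BJ)/def2-SVP in the gas phase came out 18.0 kcal/mol too high.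

B: What do the other kinds of energy give?

A: Zero-point energy comes first, and the calculation reports a barrier of 8.0 kcal/mol in electronic energy with zero-point energy above the reactant at its lowest located minimum at ωB97M-V/def2-TZVP//B3LYP-D3(BJ)/def2-SVP in the gas phase. Enthalpy brings a barrier of 7.3 kcal/mol in enthalpy above the reactant at its lowest located minimum at ωB97M-V/def2-TZVP//B3LYP-D3(BJ)/def2-SVP in the gas phase. Free energy then gives a barrier of 9.7 kcal/mol in free energy (harmonic, 1 atm) above the reactant at its lowest located minimum at ωB97M-V/def2-TZVP//B3LYP-D3(BJ)/def2-SVP in the gas phase.

B: What does the treatment after Grimme do?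

A: It gives each vibration an entropy between that of a harmonic oscillator and that of a free rotor, the softer the vibration the closer to the rotor, and it leaves zero-point energy and enthalpy harmonic. With it the saddle point stands at a barrier of 9.2 kcal/mol in free energy (low modes after Grimme, 1 atm) above the reactant at its lowest located minimum at ωB97M-V/def2-TZVP//B3LYP-D3(BJ)/def2-SVP in the gas phase.

B: And the other standard state?

A: The harmonic treatment has a barrier of 9.7 kcal/mol in free energy (harmonic, 1 M) above the reactant at its lowest located minimum at ωB97M-V/def2-TZVP//B3LYP-D3(BJ)/def2-SVP in the gas phase. The treatment after Grimme has a barrier of 9.2 kcal/mol in free energy (low modes after Grimme, 1 M) above the reactant at its lowest located minimum at ωB97M-V/def2-TZVP//B3LYP-D3(BJ)/def2-SVP in the gas phase.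

B: Same geometries, other levels?

A: With the saddle point and the minima on both sides kept as optimised at B3LYP-D3(BJ)/def2-SVP, the barrier in electronic energy above the reactant at its lowest located minimum in the gas phase comes to 5.9 kcal/mol at B3LYP-D3(BJ)/def2-SVP, 4.3 kcal/mol at PBE0-D3(BJ)/def2-SVP, 5.1 kcal/mol at PBE0-D3(BJ)/def2-TZVP, 7.9 kcal/mol at ωB97X-D/def2-TZVP and 8.0 kcal/mol at ωB97M-V/def2-TZVP.

B: Taken one at a time, what does each do?

A: Set against B3LYP-D3(BJ)/def2-SVP, PBE0-D3(BJ)/def2-SVP//B3LYP-D3(BJ)/def2-SVP lowers the barrier, counted from the reactant at its lowest located minimum, by 1.6 kcal/mol, both in electronic energy in the gas phase.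

B: And the other basis?

A: Set against B3LYP-D3(BJ)/def2-SVP, PBE0-D3(BJ)/def2-TZVP//B3LYP-D3(BJ)/def2-SVP moves the barrier, counted from the reactant at its lowest located minimum, by 0.8 kcal/mol, which counts as about the same, both in electronic energy in the gas phase.

B: The remaining functional?

A: Set against B3LYP-D3(BJ)/def2-SVP, ωB97X-D/def2-TZVP//B3LYP-D3(BJ)/def2-SVP raises the barrier, counted from the reactant at its lowest located minimum, by 2.0 kcal/mol, both in electronic energy in the gas phase.

B: Where does the step lead?

A: The path ends with a reaction energy in electronic energy between the minima at the two ends of the path at ωB97M-V/def2-TZVP//B3LYP-D3(BJ)/def2-SVP in the gas phase that comes to -9.5 kcal/mol. The geometry's own level has a reaction energy in electronic energy between the minima at the two ends of the path at B3LYP-D3(BJ)/def2-SVP in the gas phase that comes to -11.1 kcal/mol. The calculation also reports a reaction energy in electronic energy between the separate, relaxed molecules of the two sides at ωB97M-V/def2-TZVP//B3LYP-D3(BJ)/def2-SVP in the gas phase that comes to -9.6 kcal/mol. The blind forecast of -12.0 kcal/mol for the reaction energy in electronic energy between the separate, relaxed molecules of the two sides at ωB97M-V/def2-TZVP//B3LYP-D3(BJ)/def2-SVP in the gas phase came out 2.4 kcal/mol too low.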